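Notes for later, starting from the groups at the atoms that change, as drawn: `O=[N+]([O-])c1ccc(-c2cn[c:2]([N:7]=[N+:3]=[N-:9])[n:5]c2)cc1>>O=[N+]([O-])c1ccc(-c2cn[c:2]3[n:7][n:3][n:9][n:5]3c2)cc1`. As drawn, from left to right, this step is an azide-tetrazole ring closure.

The left side is one molecule, a pyrimidine ring with two groups on it. The azido group is the chain N7, N3, N9, attached to the ring carbon C2 through N7. N3 carries a formal plus charge, and N9, the free end of the chain, a formal minus charge. N5 is a ring nitrogen bonded to C2. A nitrophenyl group sits on the ring carbon opposite C2. The right side is also one molecule, with the same atoms joined differently: a tetrazole ring fused to the pyrimidine ring. One new bond is drawn, N5-N9, and it closes a ring of five atoms: C2, N7, N3, N9, N5. No drawn bond is gone. C2 and N5 are now the two atoms shared by both rings. C2-N7, a single bond on the left, gains double-bond character on the right. N3-N9 is drawn double on the left and stands in the new ring on the right; N3-N7, also drawn double on the left, drops to a single bond in that ring's Kekulé form. The formal charges on N3 and N9 are gone from the right side, and the pair on the nitro group are the only formal charges left in the product.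

Energies, geometries and harmonic frequencies alike come from B3LYP-D3(BJ)/def2-SVP, gas phase; throughout this class one molecule becomes another; for both reaction energies the reactant side's energy is taken off the product side's: a difference between the reactant and the product, each at its lowest located minimum; free energies are for ideal gases at 298.15 K, each species at 1 atm. The correction of this step is +1.8 kcal/mol: its reaction energy is 7.4 kcal/mol in electronic energy and 9.2 kcal/mol in free energy. +1.7 kcal/mol is the entropy term by itself: with the count of molecules unchanged, translation carries over and rotation nearly so; zero-point energy and thermal enthalpy make up the other +0.1 kcal/mol of the correction. For the 14,077 computed steps of whatever class in which one molecule becomes another, the largest with 26 non-hydrogen atoms, the middle one of the corrections is 0.0 kcal/mol; four in five stay between -1.7 kcal/mol and +2.8 kcal/mol; where no class is known, nothing is added to the electronic reaction energy; keep a margin of 2.8 kcal/mol. The 401 steps counted for this class have their median correction at +2.2 kcal/mol, and four in five of the corrections lie between +1.9 kcal/mol and +2.7 kcal/mol; this step lies under that range. For a further step of the class: add 2.2 kcal/mol to its electronic reaction energy to obtain the one in free energy; margin 0.5 kcal/mol, that range's farthest reach from its median; neither margin says how accurate a reaction energy is at this level: each measures the spread of the correction. This step by the coarser rule: 7.4 kcal/mol unchanged, against 9.2 kcal/mol from the calculation, a gap of 1.8 kcal/mol, inside that rule's margin of 2.8 kcal/mol. With the class's median instead, 7.4 kcal/mol plus 2.2 kcal/mol makes 9.6 kcal/mol, 0.4 kcal/mol away from the computed 9.2 kcal/mol, inside the class's margin of 0.5 kcal/mol; here the class's rule comes nearer; since the class's margin is the longer side of the class's range, a step beyond the end nearer the median can still lie inside that margin.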